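Which bonds, named by their atom labels, have to be made and broken in `O=[N+]([O-])c1ccc([C:7]#[N+:9][CH2-:6])cc1.FC(F)(F)[N:4]=[CH2:2]>>O=[N+]([O-])c1ccc([C:7]2=[N:9][CH2:6][N:4](C(F)(F)F)[CH2:2]2)cc1`? C7-C2 and C6-N4 form, and the drawing marks no bond as broken outright. C2-N4 drops to a single bond, and C7-N9 drops from a triple to a double bond. The product holds a five-membered ring.

The step drawn here, read from left to right, is a 1,3-dipolar cycloaddition of a nitrile ylide to an imine.

Partner A is `[CH2-:6][N+:9]#[C:7]c1ccc([N+](=O)[O-])cc1`, which bears C6, C7 and N9, and partner B is `[CH2:2]=[N:4]C(F)(F)F`, which bears C2 and N4. What sits at the reacting atoms? C7 carries a benzene ring bearing a nitro group, and N4 carries the trifluoromethyl group, while C6 and C2 are methylene ends. That much the drawing settles. It leaves several matters open. What does the transition state look like, and where on the path does it lie? Which partner gives electrons? What does the step cost, and where does it end?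

Begin with the geometry, the plainest thing to ask for. The optimised structure has 2.27 Å for C7-C2 and 2.74 Å for C6-N4 at the transition state. What are those distances to be held against? The obvious yardstick is the finished ring, which has C7-C2 measuring 1.52 Å at the product end of the path and C6-N4 measuring 1.48 Å. Distances alone are a poor measure of progress, and a sceptic wants a second one. Here, by bond order is meant the Wiberg bond order in the IAO basis, by charge the IAO charge, at B3LYP-D3(BJ)/def2-SVP. On that measure the structure has a C7-C2 bond order of 0.28 at the transition state and a C6-N4 bond order of 0.11. How much of the change does that amount to? C7-C2 has covered 22% of the way to its product bond order, and C6-N4 has covered 9% of the way to its product bond order. On average the two forming bonds stand at 15% of their change in bond order, and the saddle point is early. What of C2-N4 and C6-N9, which are already present in the partners? The same structure holds a C2-N4 bond order of 1.65 at the transition state and a C6-N9 bond order of 1.60.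

Now the direction of electron flow, which the drawing leaves unanswered. Looking at the frontier orbitals, the gap from the HOMO of partner A to the LUMO of partner B at B3LYP-D3(BJ)/def2-SVP, 4.3 eV, is smaller than the gap from the HOMO of partner B to the LUMO of partner A at B3LYP-D3(BJ)/def2-SVP, 5.7 eV. Do the atoms of the weaker new contact tell anything further? On partner B, the path has N4 with a charge of -0.32 e at the reactant end of the path and N4 with a charge of -0.38 e at the transition state. On partner A, it has C6 with a charge of -0.23 e at the reactant end of the path and C6 with a charge of -0.18 e at the transition state.

That leaves the energy, and a number means nothing until its terms are fixed. The level is M06-2X/def2-TZVP//B3LYP-D3(BJ)/def2-SVP in the gas phase and the energies are given in electronic energy, unless something else is named; a barrier is counted from the complex of the two partners. How high is the barrier? The calculation gives a 1.9 kcal/mol barrier in electronic energy above the complex of the two partners at M06-2X/def2-TZVP//B3LYP-D3(BJ)/def2-SVP in the gas phase. Where does the step end? For the whole step, the computed result is a reaction energy in electronic energy between the minima at the two ends of the path at M06-2X/def2-TZVP//B3LYP-D3(BJ)/def2-SVP in the gas phase that comes to -67.3 kcal/mol.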